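In `Br/[CH:1]=[CH:9]/[CH:4]=[CH2:6].O=C[CH:2]=[CH2:8]>>O=C[C@H:2]1[CH2:6][CH:4]=[CH:9][C@@H:1](Br)[CH2:8]1`, the bonds to be made are C6-C2 and C1-C8, each joining a carbon of one reactant to a carbon of the other. The step drawn here, read from left to right, is a Diels-Alder reaction.

The left side holds two molecules. One is a bromobutadiene, a four-carbon chain with C6 as its methylene end and C1 at its other end; C1 carries the bromine, drawn trans to C4 across C9-C1. The other is propenal, with the formyl group on C2 and C8 as its methylene end. The right side holds a single molecule, a six-membered carbocycle whose ring runs C2, C6, C4, C9, C1, C8. No two bonded atoms part company: C6-C4, C9-C1 and C2-C8 each drop to a single bond, and C4-C9 rises to a double bond. C1 and C2 are drawn as stereocentres in the product.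

By reaction energy is meant the difference between the separate, relaxed molecules of the two sides; both levels are run on one set of geometries, from B3LYP-D3(BJ)/def2-SVP; the comparison is of electronic energies in the gas phase. For this step the calculation gives a reaction energy of -37.8 kcal/mol at B3LYP/def2-SVP and of -45.6 kcal/mol at B3LYP-D3(BJ)/def2-SVP: a shift of -7.8 kcal/mol. In this class, with 4,069 steps counted, the shift has its median at -9.3 kcal/mol; -11.3 kcal/mol to -7.7 kcal/mol holds eight of ten; this step, one of those counted, lies inside that span. With a further step of this class in hand, the reaction energy at B3LYP-D3(BJ)/def2-SVP is estimated as the one at B3LYP/def2-SVP less 9.3 kcal/mol, allowing 2.0 kcal/mol (how far that span reaches from its median); such a margin covers the move from one level to the other and says nothing of the error left at the second. On this step: -37.8 kcal/mol less 9.3 kcal/mol gives -47.1 kcal/mol; at B3LYP-D3(BJ)/def2-SVP the calculation gives -45.6 kcal/mol, 1.5 kcal/mol away, inside the margin.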